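In `CN(C)C(=O)C[N+:4]([B-:8](F)(F)[CH2:7][CH:2]=[CH2:5])=[CH2:6]>>CN(C)C(=O)C[N:4]([B:8](F)F)[CH2:6][CH2:5][CH:2]=[CH2:7]` the two bonds to sort out are C5-C6, which forms, and C7-B8, which breaks. The step drawn here, read from left to right, is a transfer of the allyl group from boron to the imine carbon within the adduct of an allylborane with an imine, over a ring of six, giving an aminoborane.

Now the neighbours. B8 carries two fluorines and a formal minus charge, and C7 is the methylene on boron, joined to C2. C2 is double-bonded to C5, a methylene end. C6 is the other methylene end, double-bonded to N4, which carries the formal plus charge. N4 also holds B8 and a methylene that bears the dimethylamide group, well away from the bonds being rebuilt on the drawing's reading: that arm is the same on both sides. Reading across to the product, C5-C2 drops to a single bond, C2-C7 rises to a double bond and N4-C6 drops to a single bond. Neither N4 nor B8 has a formal charge on the right.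

So what is open? How long are C5-C6 and C7-B8 at the saddle point? Is there any stopping place on the way? How high is the climb, and where does it end?

The saddle point, with a single imaginary frequency of 321i cm-1, has 2.11 Å for C5-C6 and 1.78 Å for C7-B8 at the transition state. For scale, the path starts from a C7-B8 distance of 1.64 Å at the reactant end of the path and finishes with a C5-C6 distance of 1.54 Å at the product end of the path.

For the next numbers, by bond order is meant the Wiberg bond order in the IAO basis, by charge the IAO charge, at B3LYP-D3(BJ)/def2-SVP. How far has each bond come? C5-C6 has covered 41% of the way to its product bond order at the transition state, and C7-B8 has covered 27% of the way to its product bond order. On average the two forming and breaking bonds stand at 34% of their change in bond order, and this is an early transition state. Along the path the bonds change in one stage.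

And the rest of the ring at the saddle point? The calculation has a bond order of 1.28 for C2-C7 at the transition state, a bond order of 1.50 for C5-C2 and a bond order of 1.41 for N4-C6. Drawn single on both sides, the link between boron and nitrogen shows a bond order of 0.85 for B8-N4.

What about charge at the two ends of the new bond? C6 carries a charge of -0.04 e on C6 at the reactant end of the path, then a charge of -0.09 e on C6 at the transition state. C5 carries a charge of -0.33 e on C5 at the reactant end of the path, then a charge of -0.30 e on C5 at the transition state.

Now the climb. Note for later: unless something else is named, barriers are counted from the minimum at the reactant end of the path and given in electronic energy, in the gas phase, at ωB97M-V/def2-TZVP//B3LYP-D3(BJ)/def2-SVP. The calculation gives a 6.9 kcal/mol barrier at ωB97M-V/def2-TZVP//B3LYP-D3(BJ)/def2-SVP in the gas phase, in electronic energy, above the minimum at the reactant end of the path. The step ends with a -25.3 kcal/mol reaction energy at ωB97M-V/def2-TZVP//B3LYP-D3(BJ)/def2-SVP in the gas phase, in electronic energy, between the minima at the two ends of the path.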